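`CC(=O)[C:7]#[N+:1][O-:9].CC(=O)[C:3]#[CH:2]`

Two of the reacting carbons carry the same group: an acetyl group sits on C7 of the nitrile oxide and another on C3 of the alkyne, while the neighbouring alkyne carbon, C2, bears a hydrogen. The reaction as drawn is `CC(=O)[C:7]#[N+:1][O-:9].CC(=O)[C:3]#[CH:2]>>CC(=O)[c:7]1[n:1][o:9][cH:2][c:3]1C(C)=O`. The step drawn here, read from left to right, is a 1,3-dipolar cycloaddition of a nitrile oxide to an alkyne.

On the left, the first molecule is a short chain: the acetyl group, then C7, N1 and O9, with C7-N1 drawn as a triple bond, a formal plus charge on N1 and a formal minus charge on O9. The second molecule is a terminal alkyne, with C3-C2 drawn as its triple bond and the carbonyl carbon of the acetyl group attached directly to C3. The right side is a single molecule, a five-membered ring of three carbons, one nitrogen and one oxygen, with no formal charges. The ring runs C7, N1, O9, C2, C3 and back to C7. Two bonds are new: C7-C3 forms between the two acetyl-bearing carbons, and O9-C2 forms between the oxygen and the alkyne carbon that holds the hydrogen. No link between two atoms is gone as drawn; the two triple bonds of the left side are gone as triple bonds, and both pairs of atoms now stand in the ring. The two acetyl groups sit on neighbouring ring carbons.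

The comparison is of electronic energies in the gas phase; one set of geometries, optimised at B3LYP-D3(BJ)/def2-SVP, serves both levels; a reaction energy is the difference between the separate, relaxed molecules of the two sides. From B3LYP-D3(BJ)/def2-SVP to ωB97M-V/def2-TZVP this step's reaction energy goes from -85.7 kcal/mol to -88.8 kcal/mol: the reaction energy shifts by -3.1 kcal/mol. Within the class, over 231 counted steps, the shift has a median of -3.5 kcal/mol, eight of ten from -4.5 kcal/mol to -2.6 kcal/mol; among those counted, this step lies inside that span. As to a further step of the class, the reaction energy at ωB97M-V/def2-TZVP is estimated as the one at B3LYP-D3(BJ)/def2-SVP less 3.5 kcal/mol; 1.0 kcal/mol is the margin, that span's farthest reach from its median; the margin is on the shift between the two levels alone, not on how accurate either level is. This step by the rule: -85.7 kcal/mol less 3.5 kcal/mol comes to -89.2 kcal/mol, against -88.8 kcal/mol at ωB97M-V/def2-TZVP, a gap of 0.4 kcal/mol, inside the margin.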